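`CC(C)O[CH2:8][CH2:3][O:2][C:5](C)=[O:4]>>C[C:5]([OH:4])=[O:2].CC(C)O[CH:8]=[CH2:3]`

`C[C:5](=[O:4])[O:2][CH2:3][CH2:8]c1ncco1>>C[C:5]([OH:4])=[O:2].c1coc([CH:8]=[CH2:3])n1`

Taken from left to right as drawn, the one reaction is an ester pyrolysis (syn elimination of an acid from a carboxylic or carbonic ester) and so is the other.

The single change between the two structures is the group on C8: the isopropoxy member carries an isopropoxy group there, bonded to C8 through its oxygen atom, and the oxazol-2-yl member carries an oxazol-2-yl group, bonded to C8 through the ring carbon that stands between the ring nitrogen and the ring oxygen. On the left-hand side of each reaction stands one molecule, an acetate ester in which O2 links the carbonyl carbon C5 to the methylene carbon C3, and C3 is bonded to C8, which bears H8 and the changed group. On the right-hand side stand two molecules: acetic acid, common to both members, and an alkene built on C3 and C8. The right-hand side has the H8-O4 bond, absent on the left-hand side; H8-C8 and C3-O2 are gone. C8-C3 rises to a double bond, O2-C5 rises to a double bond, and C5-O4 drops to a single bond. The changed group sits directly on C8 on both sides: on the left, on the carbon of the broken H8-C8 bond, next to C3, the carbon of the broken C3-O2 bond; on the right, on one end of the new double bond, with C3 as the terminal methylene at the other end.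

Either member's reaction energy is a difference between the separate, relaxed molecules of the two sides: right-hand side less left-hand side; the level B3LYP-D3(BJ)/def2-SVP and the gas phase are common to the four reaction energies; reactants and products keep the structures optimised at B3LYP-D3(BJ)/def2-SVP, where their harmonic frequencies are computed as well; lower means further towards the negative; at 1.0 kcal/mol or less apart, two reaction energies are too close to call; in the zero-point-corrected energy each molecule's electronic energy is raised by the zero-point energy of its harmonic vibrations. Taken in electronic energy, the reaction energy is 15.7 kcal/mol in the isopropoxy member's case and 17.4 kcal/mol in the oxazol-2-yl member's; the isopropoxy member's reaction energy is the lower of the two, by 1.7 kcal/mol. The reaction energies in the zero-point-corrected energy are 12.7 kcal/mol (the isopropoxy member) and 14.4 kcal/mol (the oxazol-2-yl member); the isopropoxy member's reaction energy is the lower of the two, by 1.7 kcal/mol. Subtracting the isopropoxy member's reaction energy from the oxazol-2-yl member's gives the energy of a formal exchange: the oxazol-2-yl member's reaction forwards, the isopropoxy member's backwards. The shifts from electronic energy to the zero-point-corrected energy are -3.0 kcal/mol (the isopropoxy member) and -3.0 kcal/mol (the oxazol-2-yl member); the difference is +1.7 kcal/mol both times: unchanged to the tenth. In this class, where 156 pairs of 168 reactions are counted, this change of the kind of energy shifts a reaction energy by 3.0 kcal/mol and the difference within a pair by 0.2 kcal/mol, median sizes; in eight pairs out of ten the difference changes by at most 0.4 kcal/mol; ranking is possible in electronic energy for 87 pairs: in the zero-point-corrected energy the ranking comes out the same in 84, opposite in none, too close to call in 3; this pair is part of that count. If a further pair from the class is to be judged, the difference in electronic energy is kept as the estimate in the zero-point-corrected energy, with 0.4 kcal/mol either way covering eight cases out of ten; the ranking is kept in 84 of 87 ranked pairs; for a single reaction energy the median shift is 3.0 kcal/mol, two times the difference's 0.2 kcal/mol or more; whether the harmonic treatment is right in itself, these counts do not say. The rule holds exactly here: the difference is the same to the tenth at both settings; in electronic energy as in the zero-point-corrected energy, the lower reaction energy belongs to the isopropoxy member.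

How often such an estimate holds was counted on some computed cases of the class; for further cases it may hold less often.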